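Groups first. The carbonyl carbon of `COC[C:5](=[O:1])c1ccccn1` is C5: it carries O1 by a double bond, a pyridine ring joined through the ring carbon next to the nitrogen, and a methylene group that bears a methoxy group. The pyridine ring has six ring atoms, one of them nitrogen. The other molecule, `[CH3:6][OH:9]`, is methanol: C6 carries three hydrogens, H6 among them, and O9, and O9 carries H9. The whole step as drawn, with the reacting atoms labelled: `[CH3:6][OH:9].COC[C:5](c1ccccn1)=[O:1]>>[CH2:6]=[O:9].COC[C@H:5](c1ccccn1)[OH:1]`. As drawn, from left to right, this step is an uncatalysed transfer of two hydrogens from an alcohol to a carbonyl group.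

Methanol is the alcohol here, and the ketone brings the carbonyl group. On the left, C5 bears no hydrogen and O1 bears none either. Six named atoms take part: O1, O9, H6, C5, C6 and H9. Two bonds break: H6-C6 on the methanol carbon and O9-H9 on the methanol oxygen. Two bonds form: H6-C5 on the carbonyl carbon and H9-O1 on the carbonyl oxygen. C6-O9 rises to a double bond, and C5-O1 drops to a single bond. The pyridine ring, the methylene group and the methoxy group keep all their bonds as drawn. New on the right are two molecules. One is formaldehyde, `[CH2:6]=[O:9]`, where C6 bears two hydrogens and a double bond to O9. The other is the secondary alcohol `COC[C@@H:5]([OH:1])c1ccccn1`, where C5 now bears the former H6 and a hydroxyl group made of O1 and the former H9, which gives it four different groups and the configuration drawn.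

On geometries from B3LYP-D3(BJ)/def2-SVP throughout: electronic energies in the gas phase, with barriers from the separated molecules. From B3LYP-D3(BJ)/def2-SVP to B3LYP-D3(BJ)/def2-TZVP this step's barrier goes from 23.2 kcal/mol to 28.8 kcal/mol: by +5.6 kcal/mol. That move has a median of +5.4 kcal/mol in its class (75 steps computed alike) and runs from +4.5 kcal/mol to +6.1 kcal/mol in eight of ten: this step lies inside that span. Add the class's median to a barrier at B3LYP-D3(BJ)/def2-SVP: in eight of ten or more of these steps the sum lay within 0.9 kcal/mol of the barrier at B3LYP-D3(BJ)/def2-TZVP; on a next step of the class allow for as much. For this step the sum is 28.6 kcal/mol and the barrier at B3LYP-D3(BJ)/def2-TZVP 28.8 kcal/mol: 0.2 kcal/mol apart, within the allowance; with nothing added the two barriers lie 5.6 kcal/mol apart; this step is itself among the 75 steps counted.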